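`C[B:7](C)[CH2:4]/[CH:3]=[CH:5]/CC#N`

Let us start with what sits where on the board. B7 carries two methyl groups and is bonded to C4, a methylene carbon. Next to C4 comes C3, which is double-bonded to C5, and C5 carries a cyanomethyl group. Here is the step we want to think through: `C[B:7](C)[CH2:4]/[CH:3]=[CH:5]/CC#N>>C[B:7](C)[C@H:5](CC#N)[CH:3]=[CH2:4]`. The step drawn here, read from left to right, is a 1,3-borotropic shift of an allylboron compound. Reading the two sides against each other, we see B7-C5 form and B7-C4 break. C3-C5 drops to a single bond, and C4-C3 rises to a double bond. On the right-hand side, C4 is a terminal methylene and C5 bears boron, the cyanomethyl group and C3.

The forecaster reasoned that the empty p orbital on boron would lean over the alkene and take up density from C5. It reasoned that B7-C4 would loosen in the same motion. The forecaster pictured a bridged transition state with boron bound to both C4 and C5 in comparable measure. The forecaster reasoned that the empty orbital should lower the cost of this bridge. The forecaster judged that the symmetry of the bridge would keep the transition state central. The forecaster reasoned that both bonds would change together in one bridged structure. The forecaster concluded that the path would run in a single stage through one saddle point.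

Before we walk the path, we fix our terms: unless something else is named, an energy here is an electronic energy at B3LYP-D3(BJ)/def2-SVP in the gas phase, and a barrier is counted from the minimum at the reactant end of the path. In the same spirit, by bond order is meant the Wiberg bond order in the IAO basis, by charge the IAO charge.

We watch B7-C5 and B7-C4 as we set out: 1% into the stretch of the path in which the bonds change, the electronic energy at B3LYP-D3(BJ)/def2-SVP in the gas phase stands at 3.9 kcal/mol above the minimum at the reactant end of the path; B7-C5 is 2.73 Å long (bond order 0.11), B7-C4 is 1.59 Å long (0.93).

Where does the transition state lie on this stretch? The transition state lies at 62% of the stretch of the path in which the bonds change. On the position of the saddle, the blind forecast that the transition state would be central holds: the two forming and breaking bonds have made 51% of their change in bond order at the transition state, on average: by that measure (under 40% early, over 60% late) it is central; where it lies on the way, in per cent of the stretch, is another measure.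

How high does the path go at that point? We have a barrier of 12.5 kcal/mol in electronic energy above the minimum at the reactant end of the path at ωB97M-V/def2-TZVP//B3LYP-D3(BJ)/def2-SVP in the gas phase. Right beside it stands a barrier of 14.8 kcal/mol in electronic energy above the minimum at the reactant end of the path at B3LYP-D3(BJ)/def2-SVP in the gas phase. The blind forecast of 13.0 kcal/mol for the barrier in electronic energy above the minimum at the reactant end of the path at B3LYP-D3(BJ)/def2-SVP in the gas phase came out 1.8 kcal/mol too low, which counts as a hit.

Do B7-C5 and B7-C4 change together or one after the other? B7-C5 is half changed at 56% of the stretch of the path in which the bonds change, and B7-C4 is half changed at 66% of that stretch. At the transition state, B7-C5 is further along than B7-C4. On the timing of the pair, the blind forecast that the two bonds would change together along the path has the numbers leaning against it: they put B7-C5 ahead, though not by enough on every measure for a firm call.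

Now we return to B7-C5 and B7-C4 once more: 100% into the stretch of the path in which the bonds change, the electronic energy at B3LYP-D3(BJ)/def2-SVP in the gas phase stands at 5.3 kcal/mol above the minimum at the reactant end of the path; B7-C5 is 1.60 Å long (bond order 0.91), B7-C4 is 2.64 Å long (0.13). At 100% of that stretch the path is not yet at its end: the energy there lies 3.7 kcal/mol above the minimum at the product end of the path. The calculation gives a reaction energy of 1.6 kcal/mol in electronic energy between the minima at the two ends of the path at B3LYP-D3(BJ)/def2-SVP in the gas phase. The blind forecast that the path would run in one stage holds: the path has a single stage.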